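Notes to self on one saddle point.

The ring in which the bonds change has five atoms, labelled in `Cl[C:1]#[N+:7][N-:5]c1ccccc1.C[C@@H](C(F)(F)F)[CH:3]=[O:6]>>C[C@@H](C(F)(F)F)[C@@H:3]1[N:5](c2ccccc2)[N:7]=[C:1](Cl)[O:6]1`: C1, N7 and N5 in one partner, C3 and O6 in the other. As drawn, from left to right, this step is a 1,3-dipolar cycloaddition of a nitrile imine to a carbonyl group. On the left, C1 carries the chlorine and is triple-bonded to N7, N7 is joined to N5, and N5 carries the phenyl ring. In the other partner, C3 is double-bonded to O6 and carries the aldehyde hydrogen and the carbon bearing the methyl and trifluoromethyl groups. Two bonds form, C1-O6 and N5-C3, while C1-N7 drops to a double bond and O6-C3 drops to a single bond. On the right, O6 and N5 are both attached to C3.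

How high is the barrier of this step? Which kind of energy does that number belong to? Does the count start at the separated molecules or at the complex of the two? How far does the number move when either choice changes? The saddle point stays the same throughout these notes.

The level is ωB97M-V/def2-TZVP//B3LYP-D3(BJ)/def2-SVP in the gas phase, the energies are given in electronic energy and a barrier is counted from the separated molecules, unless something else is named. The calculation gives a 2.0 kcal/mol barrier above the separated molecules, in electronic energy at ωB97M-V/def2-TZVP//B3LYP-D3(BJ)/def2-SVP in the gas phase.

Now through the kinds of energy, one at a time. Zero-point energy is the vibrational energy that a molecule keeps even at absolute zero. With that term included, the step has a 3.2 kcal/mol barrier above the separated molecules, in electronic energy with zero-point energy at ωB97M-V/def2-TZVP//B3LYP-D3(BJ)/def2-SVP in the gas phase. Enthalpy comes next, with a 2.8 kcal/mol barrier above the separated molecules, in enthalpy at ωB97M-V/def2-TZVP//B3LYP-D3(BJ)/def2-SVP in the gas phase. Then comes free energy, where the step carries a 16.4 kcal/mol barrier above the separated molecules, in free energy (harmonic, 1 atm) at ωB97M-V/def2-TZVP//B3LYP-D3(BJ)/def2-SVP in the gas phase. A different treatment of the low modes gives a 17.6 kcal/mol barrier above the separated molecules, in free energy (low modes after Grimme, 1 atm) at ωB97M-V/def2-TZVP//B3LYP-D3(BJ)/def2-SVP in the gas phase.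

The standard state is the last thing to change here. With the harmonic treatment, the new standard state gives a 14.5 kcal/mol barrier above the separated molecules, in free energy (harmonic, 1 M) at ωB97M-V/def2-TZVP//B3LYP-D3(BJ)/def2-SVP in the gas phase. With the low-mode treatment, it gives a 15.7 kcal/mol barrier above the separated molecules, in free energy (low modes after Grimme, 1 M) at ωB97M-V/def2-TZVP//B3LYP-D3(BJ)/def2-SVP in the gas phase.

All of these count from the separated molecules. At the reactant end of the path the two partners form a complex, and that minimum is a starting point of its own. From that complex, the step has a 7.3 kcal/mol barrier above the complex of the two partners, in electronic energy at ωB97M-V/def2-TZVP//B3LYP-D3(BJ)/def2-SVP in the gas phase. The same starting point also gives a 9.8 kcal/mol barrier above the complex of the two partners, in free energy (low modes after Grimme, 1 M) at ωB97M-V/def2-TZVP//B3LYP-D3(BJ)/def2-SVP in the gas phase.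

How far apart do the two zeros lie? Counted from the complex of the two partners the barrier in electronic energy at B3LYP-D3(BJ)/def2-SVP in the gas phase is 7.9 kcal/mol higher than counted from the separated molecules. Keep basis-set superposition in mind: with a double-zeta basis, partners that sit close use each other's basis functions, so the complex and the saddle point both come out a few kcal/mol too low relative to the separated molecules.

The path ends at the ring of `C[C@H]([C@H]1OC(Cl)=NN1c1ccccc1)C(F)(F)F`, which has five ring atoms. The step has a reaction energy that comes to -48.5 kcal/mol between the minima at the two ends of the path, in electronic energy at B3LYP-D3(BJ)/def2-SVP in the gas phase. The calculation also gives a reaction energy that comes to -58.0 kcal/mol between the minima at the two ends of the path, in electronic energy at ωB97M-V/def2-TZVP//B3LYP-D3(BJ)/def2-SVP in the gas phase.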